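In `O=c1o[cH:4][cH:6][cH:1][cH:9]1.CC(C)/[CH:7]=[CH:2]/C>>CC(C)[C@H:7]1[C@H:4]2OC(=O)[C@H:9]([CH:1]=[CH:6]2)[C@@H:2]1C` the bonds to be made are C9-C2 and C4-C7, and no bond has to be broken outright. As drawn, from left to right, this step is a Diels-Alder reaction of a 2-pyrone with an alkene. The pyrone is a six-membered ring of five carbons and one oxygen, with a carbonyl group on a ring carbon and two ring double bonds as drawn, C6-C4 and C9-C1. The alkene is an open chain with a trans double bond, C2-C7. C9-C2 links the pyrone carbon next to the carbonyl group to the alkene carbon bearing a methyl group, and C4-C7 links the pyrone carbon next to the ring oxygen to the alkene carbon bearing an isopropyl group. Each of these four carbons carries one hydrogen. On the product side, C2-C7 drops to a single bond, as do C6-C4 and C9-C1, and C1-C6 rises to a double bond. The product is a bridged bicyclic lactone in which C4 and C9 are the bridgeheads, joined by three bridges: C6 and C1, C7 and C2, and the ring oxygen with the carbonyl carbon. C2, C4, C7 and C9 are drawn as defined stereocentres. In this class two molecules become one; both reaction energies are taken between the separate, relaxed molecules of the two sides, the reactant side's energy being taken off the product side's; everything here is at B3LYP-D3(BJ)/def2-SVP in the gas phase, the geometries and harmonic frequencies too; each species counts as an ideal gas at 1 atm, 298.15 K. For this step the calculation gives a reaction energy of -24.9 kcal/mol in electronic energy and of -5.2 kcal/mol in free energy: its correction is +19.7 kcal/mol. By itself the entropy term is +16.1 kcal/mol: of two molecules' translation and rotation only one molecule's is left in the product; the remaining +3.6 kcal/mol of the correction comes from zero-point energy and thermal enthalpy. Across all classes, over 22,021 computed steps in which two molecules become one (none larger than 28 non-hydrogen atoms), the median of the corrections is +18.1 kcal/mol and four in five fall between +16.1 kcal/mol and +19.7 kcal/mol; where no class is known, add 18.1 kcal/mol to the electronic reaction energy and keep a margin of 2.0 kcal/mol. That count is mostly of cycloadditions, though, and a whole class of any kind can lie outside its margin, often at about 15 kcal/mol. +18.8 kcal/mol is the median correction of 317 counted steps of this one class; four in five of them lie from +18.1 kcal/mol to +19.5 kcal/mol; the step told here stands over that range. The class's rule gives a further step's reaction energy in free energy as its electronic reaction energy plus 18.8 kcal/mol, give or take 0.7 kcal/mol, as far as that range reaches from the median; the two margins come from how far the corrections scatter; the error of the level itself is in neither. Worked on this step, the rule by the count of molecules gives -6.8 kcal/mol; computed: -5.2 kcal/mol; 1.6 kcal/mol apart, inside the count's margin of 2.0 kcal/mol. Worked with the class's median, -24.9 kcal/mol plus 18.8 kcal/mol comes to -6.1 kcal/mol, 0.9 kcal/mol from the computed -5.2 kcal/mol, outside the class's margin of 0.7 kcal/mol; of the two the class's rule lands nearer.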